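Take the step as drawn, `CC(C)(C)[C:9]#[N+:6][N-:7][CH:2]=[CH2:4]>>CC(C)(C)[C:9]1=[N:6][N:7]=[CH:2][CH2:4]1`, and read the groups at its two ends: C9 carries a tert-butyl group, and C4 is the methylene end of a vinyl group whose C2 is bonded to N7. As drawn, from left to right, this step is a 1,5-electrocyclisation of an N-vinyl nitrile imine. What is the reactant? It is an open chain: C9 is triple-bonded to N6, which bears a positive formal charge, N6 is bonded to N7, which bears a negative formal charge, and C2 is double-bonded to C4. What is the product? You have a neutral five-membered ring. Which bond is new? C9-C4 forms and closes the chain C9, N6, N7, C2, C4 into that ring. Which bonds are gone? No bond breaks. C9-N6 drops to a double bond, N7-C2 rises to a double bond, and C2-C4 drops to a single bond. The comparison is of electronic energies in the gas phase; each reaction energy is taken between the reactant and the product, each at its lowest located minimum; one set of geometries, optimised at B3LYP-D3(BJ)/def2-SVP, serves both levels. This step's reaction energy reads -37.3 kcal/mol at B3LYP-D3(BJ)/def2-SVP and -48.5 kcal/mol at ωB97M-V/def2-TZVP: the reaction energy shifts by -11.2 kcal/mol. Over 133 counted steps of this class, the shift has its median at -11.2 kcal/mol; -12.4 kcal/mol to -10.3 kcal/mol holds eight of ten; among those counted, this step lies inside that span. Given a further step of the class, its reaction energy at B3LYP-D3(BJ)/def2-SVP less 11.2 kcal/mol stands for the one at ωB97M-V/def2-TZVP; 1.2 kcal/mol is the margin, that span's farthest reach from its median; the margin is on the shift between the two levels alone, not on how accurate either level is. On this step -37.3 kcal/mol less 11.2 kcal/mol gives -48.5 kcal/mol, which is the value computed at ωB97M-V/def2-TZVP to the tenth.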